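In `C/[N:1]=[N+:4](\C)[N-:6]c1cccc(F)c1.FC(F)(F)[C:3]#[CH:5]>>C[N:1]1[N:4](C)[N:6](c2cccc(F)c2)[C:3](C(F)(F)F)=[CH:5]1`, which bonds have to be made and which broken?

The step drawn here, read from left to right, is a 1,3-dipolar cycloaddition of an azimine to an alkyne.

Two bonds form, N1-C5 and N6-C3, and no bond between two atoms breaks. Two drawn multiple bonds change as well: N1-N4 drops to a single bond, and C5-C3 drops from a triple to a double bond.

On the left stand two molecules. `C/[N:1]=[N+:4](\C)[N-:6]c1cccc(F)c1` is the azimine, an open chain of three nitrogens in the order N1, N4, N6, with a formal positive charge on N4 and a formal negative charge on N6. A methyl group sits on N1, a second methyl group on N4, and a meta-fluorophenyl group on N6. `[CH:5]#[C:3]C(F)(F)F` is the alkyne, with the trifluoromethyl group on C3 and a hydrogen on C5. The drawing pairs the ends of the two molecules: the methyl end of the azimine meets the hydrogen end of the alkyne, and the aryl end meets the end with the trifluoromethyl group.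

On the right stands one molecule, `C[N:1]1[CH:5]=[C:3](C(F)(F)F)[N:6](c2cccc(F)c2)[N:4]1C`, a ring of five atoms. The azimine supplies three of them, N1, N4 and N6, and the alkyne two, C3 and C5. The formal charges are gone: the drawing has none on any atom.

The level is B3LYP-D3(BJ)/def2-SVP in the gas phase, for geometries and harmonic frequencies too; throughout this class two molecules become one; both reaction energies are taken between the separate, relaxed molecules of the two sides, the reactant side's energy being taken off the product side's; free energies are for ideal gases at 298.15 K, each species at 1 atm. In electronic energy the reaction energy is -70.8 kcal/mol, in free energy -53.7 kcal/mol: this step's correction comes to +17.1 kcal/mol. +13.8 kcal/mol is the entropy term by itself: two freely moving molecules have become one, which trades translation and rotation for vibration; beside the entropy term stands +3.3 kcal/mol of zero-point energy and thermal enthalpy. Class aside, over 22,021 computed steps in which two molecules become one, none larger than 28 non-hydrogen atoms, the median correction is +18.1 kcal/mol, four in five from +16.1 kcal/mol to +19.7 kcal/mol; without a class to go by, the estimate is the electronic reaction energy plus 18.1 kcal/mol, give or take 2.0 kcal/mol. That count is mostly of cycloadditions, though, and a whole class of any kind can lie outside its margin, often at about 15 kcal/mol. For the 413 steps counted in this class alone the correction has a median of +17.3 kcal/mol and spans +15.5 kcal/mol to +18.9 kcal/mol in four cases of five; the step told here stands inside that range. With the class known, add 17.3 kcal/mol to a further step's electronic reaction energy to get the one in free energy, with a margin of 1.8 kcal/mol, that range's farthest reach from its median; such a margin covers the correction alone and says nothing of how accurate either reaction energy is. The coarser rule, worked on this step, gives -52.7 kcal/mol where the calculation has -53.7 kcal/mol: 1.0 kcal/mol apart, inside the coarser rule's margin of 2.0 kcal/mol. The class's rule yields -70.8 kcal/mol plus 17.3 kcal/mol, that is -53.5 kcal/mol, and leaves 0.2 kcal/mol to the computed -53.7 kcal/mol: inside the class's margin of 1.8 kcal/mol; on this step the class's rule is the closer of the two.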